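`C[C:5]#[N+:2][O-:6].O=[N+]([O-])/[CH:3]=[CH:4]/C(F)(F)F`

Two bonds have to be made in this step: C5-C3 forms and O6-C4 forms. They join `C[C:5]#[N+:2][O-:6]` to `O=[N+]([O-])/[CH:3]=[CH:4]/C(F)(F)F` and give `C[C:5]1=[N:2][O:6][C@H:4](C(F)(F)F)[C@H:3]1[N+](=O)[O-]`. As drawn, C5-N2 drops to a double bond and C3-C4 drops to a single bond. No bond between the labelled atoms is broken outright. At the transition state the reacting atoms form a ring of five atoms, and the ring of the drawn product has five members as well. C3 carries the nitro group and C4 the trifluoromethyl group.

There is one saddle point here, yet its height can be quoted in several ways. How high is it in bare electronic energy? What does each further thermal term do to that value? And from which starting point is the climb counted?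

A convention comes before any value: unless something else is named, an energy here is an electronic energy at ωB97M-V/def2-TZVP on geometries from B3LYP-D3(BJ)/def2-SVP in the gas phase, and a barrier is counted from the separated molecules. On that footing the calculation finds a barrier of 7.1 kcal/mol in electronic energy above the separated molecules at ωB97M-V/def2-TZVP//B3LYP-D3(BJ)/def2-SVP in the gas phase.

The kind of energy is varied next, one term at a time. For the vibrational ground state, going from electronic energy to electronic energy with zero-point energy at B3LYP-D3(BJ)/def2-SVP in the gas phase moves the barrier, counted from the separated molecules, by 1.0 kcal/mol, which counts as about the same. For the thermal terms beyond it, going from electronic energy to enthalpy at B3LYP-D3(BJ)/def2-SVP in the gas phase moves the barrier, counted from the separated molecules, by 0.3 kcal/mol, which counts as about the same. The free energy of activation is the difference in free energy between the transition state and the chosen starting point, and it is the quantity that enters a rate expression. Here going from electronic energy to free energy (harmonic, 1 atm) at B3LYP-D3(BJ)/def2-SVP in the gas phase raises the barrier, counted from the separated molecules, by 13.3 kcal/mol. The computed result for the same saddle point is then a barrier of 20.4 kcal/mol in free energy (harmonic, 1 atm) above the separated molecules at ωB97M-V/def2-TZVP//B3LYP-D3(BJ)/def2-SVP in the gas phase. How are the softest vibrations to be handled? With the alternative treatment the step has a barrier of 20.9 kcal/mol in free energy (low modes after Grimme, 1 atm) above the separated molecules at ωB97M-V/def2-TZVP//B3LYP-D3(BJ)/def2-SVP in the gas phase. The standard state is a further choice, and the other one yields a barrier of 19.0 kcal/mol in free energy (low modes after Grimme, 1 M) above the separated molecules at ωB97M-V/def2-TZVP//B3LYP-D3(BJ)/def2-SVP in the gas phase.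

The remaining question is the starting point of the count. From where else can the climb to this saddle point be reckoned? The optimised structures give a barrier of 13.5 kcal/mol in electronic energy above the complex of the two partners at ωB97M-V/def2-TZVP//B3LYP-D3(BJ)/def2-SVP in the gas phase. The corresponding value with thermal terms is a barrier of 16.7 kcal/mol in free energy (harmonic, 1 atm) above the complex of the two partners at ωB97M-V/def2-TZVP//B3LYP-D3(BJ)/def2-SVP in the gas phase. How far apart do the two zeros lie at the level of the geometries? There, counted from the complex of the two partners the barrier in electronic energy at B3LYP-D3(BJ)/def2-SVP in the gas phase is 8.9 kcal/mol higher than counted from the separated molecules. One caution: in a basis of this size each partner borrows the other's basis functions once the two are close, which lowers the complex and the transition state by a few kcal/mol against the separated molecules (basis-set superposition).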